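The case begins at the reactant end of the path, with the two molecules on the left of `FC(F)(F)[C:4]#[N+:6][S-:3].CC(C)(C)[C:1]#[CH:9]>>CC(C)(C)[c:1]1[c:4](C(F)(F)F)[n:6][s:3][cH:9]1`.

As drawn, from left to right, this step is a 1,3-dipolar cycloaddition of a nitrile sulfide to an alkyne.

On the left of the arrow, C4 and C1 share no bond, and neither do S3 and C9. In the nitrile sulfide, C4 carries the trifluoromethyl group and is joined by a triple bond to N6; N6 bears a formal positive charge, and S3, at the other end of the chain, bears a formal negative charge. In the alkyne, C1 carries the tert-butyl group, C9 carries a hydrogen, and a triple bond joins the two carbons.

On the right of the arrow, these five atoms make up one five-membered ring, in the order C1, C4, N6, S3, C9. The trifluoromethyl group stays on C4 and the tert-butyl group stays on C1, so the two substituted ring carbons are neighbours, and the carbon that carries the hydrogen is bonded to sulfur. Every heavy atom on the left is found again on the right.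

Reading the two sides against each other gives the bonds in play. C4-C1 forms, and S3-C9 forms: two new bonds, one at each end of the chain of the nitrile sulfide, and they use both carbons of the alkyne. C4-N6 and C1-C9, drawn as triple bonds on the left, are drawn as ring bonds on the right.

To follow these bonds a measure is needed: by bond order is meant the Wiberg bond order in the IAO basis, by charge the IAO charge. Three things remain open in the structures. Where along the path does the transition state lie? How high is it? And do C4-C1 and S3-C9 change together, or one after the other?

For the energies that come next, barriers are counted from the complex of the two partners; unless something else is named they are given in electronic energy, in the gas phase, at B3LYP-D3(BJ)/def2-SVP.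

On position, the transition state comes at 25% of the stretch of the path in which the bonds change. Judged by how far the bond changes have come, the transition state is early. The atoms to look at there are the two pairs that end up as ring neighbours, C4 with C1 and S3 with C9.

At 25% of the stretch of the path in which the bonds change the electronic energy at B3LYP-D3(BJ)/def2-SVP in the gas phase is 13.2 kcal/mol above the complex of the two partners, with C4-C1 at 2.49 Å (bond order 0.22), S3-C9 at 2.65 Å (0.24).

For the height of the transition state, the step carries a barrier in electronic energy above the complex of the two partners at B3LYP-D3(BJ)/def2-SVP in the gas phase that comes to 13.2 kcal/mol. Beside it stands a barrier in electronic energy above the complex of the two partners at ωB97M-V/def2-TZVP//B3LYP-D3(BJ)/def2-SVP in the gas phase that comes to 15.4 kcal/mol.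

That leaves the question of order between the two new bonds. Along the path S3-C9 and C4-C1 change together.

The place to look next lies beyond the transition state: the same two pairs of atoms, with the bond orders written beside their distances.

At 74% of the stretch of the path in which the bonds change the electronic energy at B3LYP-D3(BJ)/def2-SVP in the gas phase is 31.0 kcal/mol below the complex of the two partners, with C4-C1 at 1.79 Å (bond order 0.93), S3-C9 at 2.08 Å (0.93). At 74% of that stretch the path is not yet at its end: the energy there lies 49.9 kcal/mol above the minimum at the product end of the path. The step has a -80.9 kcal/mol reaction energy in electronic energy between the minima at the two ends of the path at B3LYP-D3(BJ)/def2-SVP in the gas phase. This step's reaction energy is better taken from ωB97M-V/def2-TZVP, which on the same geometries gives -89.7 kcal/mol.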